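`N[C:8](N)=[CH:1][C:7](=[O:2])[NH2:6]`

C8-N6 forms and C7-N6 breaks in the step `N[C:8](N)=[CH:1][C:7](=[O:2])[NH2:6]>>N[C:8](N)([CH:1]=[C:7]=[O:2])[NH2:6]`. The steps of one class all share one pattern of changing bonds between the same elements; in this step a carbon-nitrogen bond forms, a carbon-nitrogen bond breaks, a carbon-carbon single bond becomes a double bond and a carbon-carbon double bond becomes a single bond; the members are steps that start from one molecule, taken from two public data sets and computed anew. Of a structure only the changing bonds, and which of them have an atom in common, decide on membership; 9 non-hydrogen atoms is the largest member's size.

The reactant is a primary amide whose carbonyl carbon C7 carries the oxygen O2 and the nitrogen N6, and N6 bears two hydrogens. On its other side C7 is joined to C1, a carbon with one hydrogen, and C1 is double-bonded to C8. C8 bears two amino groups and has no bond to N6 in the reactant. C7 and C8 are linked through C1 alone, and N6 is the atom they exchange. C8-C1 drops to a single bond, and C7-C1 rises to a double bond. At the saddle point four of the five labelled atoms form a ring, and the other labelled atom lies outside it. The product is a ketene: C1, C7 and O2 now stand in a chain of two double bonds, with C7 bearing no nitrogen. C8 now bears three amino groups, N6 among them, and a single bond to C1.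

The two barriers are taken from the minimum at the reactant end of the path; one level serves throughout, B3LYP-D3(BJ)/def2-SVP in the gas phase, for geometries and harmonic frequencies too; in this class one molecule passes through the saddle point. A barrier with zero-point energy is the electronic barrier plus the change in the energy that vibrations retain at absolute zero. This step's barrier: 48.1 kcal/mol in electronic energy, 46.2 kcal/mol with zero-point energy; the correction is -1.9 kcal/mol. 165 steps counted for the class: a median correction of -1.8 kcal/mol, four in five between -2.9 kcal/mol and -1.1 kcal/mol; this step's correction lies inside that range. A margin of 1.1 kcal/mol around the electronic barrier less 1.8 kcal/mol took in at least four in five of these steps: keep it for a further step. Applied here the rule yields 46.3 kcal/mol, the calculation 46.2 kcal/mol; that leaves 0.1 kcal/mol, which is inside the margin.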